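`F[C:1](=[CH2:6])[CH:9]=[O:5].CCO[CH:2]=[CH2:3]`

I start with the ring. At the saddle point the reacting atoms C1, C6, C3, C2, O5 and C9 form a ring of six, and its shape is endo. I commit to that and read the bonds around it.

The two molecules are `F[C:1](=[CH2:6])[CH:9]=[O:5]` and `CCO[CH:2]=[CH2:3]`. In one of them, C1 bears the fluorine, C6 is its methylene end, and C9 carries the oxygen O5. In the other, C2 bears the ethoxy group and C3 is the methylene end. The product is `CCO[C@H:2]1[O:5][CH:9]=[C:1](F)[CH2:6][CH2:3]1`.

Now the bookkeeping. C6-C3 forms. O5-C2 forms. That makes two new bonds, and they join the two molecules at both ends. C6-C1 drops to a single bond. C9-O5 drops to a single bond. C3-C2 drops to a single bond. C1-C9 rises to a double bond. Six bonds change, and I have named them all.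

The saddle point and the minima on both sides were optimised at B3LYP-D3(BJ)/def2-SVP in the gas phase. Every further level is a single point on those geometries. What does each of the other levels do to the barrier of this step? And how high is the barrier at each of them?

I need a convention before any energy. Here energies are given in electronic energy at B3LYP-D3(BJ)/def2-SVP in the gas phase, unless something else is named, and a barrier is counted from the separated molecules.

Shifts come ahead of the barriers, one level after another. I take up one of the single points: in electronic energy in the gas phase, the change from B3LYP-D3(BJ)/def2-SVP to M06-2X/6-31G(d)//B3LYP-D3(BJ)/def2-SVP raises the barrier, counted from the separated molecules, by 3.6 kcal/mol. I turn to the next one: in electronic energy in the gas phase, the change from B3LYP-D3(BJ)/def2-SVP to PBE0-D3(BJ)/def2-TZVP//B3LYP-D3(BJ)/def2-SVP raises the barrier, counted from the separated molecules, by 1.4 kcal/mol. Then the one that remains: in electronic energy in the gas phase, the change from B3LYP-D3(BJ)/def2-SVP to ωB97X-D/def2-SVP//B3LYP-D3(BJ)/def2-SVP raises the barrier, counted from the separated molecules, by 4.0 kcal/mol.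

Now the barriers themselves, in that same order of levels. The geometry's own level has an 11.7 kcal/mol barrier in electronic energy above the separated molecules at B3LYP-D3(BJ)/def2-SVP in the gas phase. The single point that I took up after it yields a 15.3 kcal/mol barrier in electronic energy above the separated molecules at M06-2X/6-31G(d)//B3LYP-D3(BJ)/def2-SVP in the gas phase. The next one comes out as a 13.1 kcal/mol barrier in electronic energy above the separated molecules at PBE0-D3(BJ)/def2-TZVP//B3LYP-D3(BJ)/def2-SVP in the gas phase. One level remains, and the calculation finds a 15.7 kcal/mol barrier in electronic energy above the separated molecules at ωB97X-D/def2-SVP//B3LYP-D3(BJ)/def2-SVP in the gas phase.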